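The forecaster judged at first sight that these two structures would react only reluctantly. Here is the step as drawn: `C/[CH:7]=[CH:3]/[CH:2]=[CH:4]/Cl.c1cncc(C[CH:6]=[O:9])c1>>C[C@@H:7]1[CH:3]=[CH:2][C@H:4](Cl)[C@@H:6](Cc2cccnc2)[O:9]1`.

What do the drawings say? The step drawn here, read from left to right, is a hetero-Diels-Alder reaction of a diene with a heterodienophile. Partner A is `C/[CH:7]=[CH:3]/[CH:2]=[CH:4]/Cl`, which bears C2, C3, C4 and C7, and partner B is `[O:9]=[CH:6]Cc1cccnc1`, which bears C6 and O9. C7 carries the methyl group, C4 carries the chlorine, and C6 carries the pyridylmethyl chain. Two new bonds form, C4-C6 and C7-O9, and a six-membered ring closes that holds five carbons and one oxygen. C6-O9 drops to a single bond. C2-C3 rises to a double bond, while C4-C2 and C3-C7 each drop to a single bond.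

How hard should this step be? The forecaster reasoned that the pyridylmethyl chain would do little to help the carbonyl group. It expected the chlorine on C4 to withdraw electrons and to damp the attack of that diene end on C6. The methyl group on C7 was thought to be only a mild donor. The forecaster judged the carbon-oxygen pi bond to be strong and polarised. The forecaster concluded that the step should be thermal and slow.

What should the two forming bonds look like at the saddle point? The forecaster reasoned that the polarised carbonyl group should pull C4 in toward C6 first. O9 was thought to be the less electrophilic end of that group. The forecaster expected the C7-O9 distance to be clearly the longer of the two.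

Where on the path should the saddle point sit? The forecaster reasoned that a slow step with a moderately exergonic product should place it roughly midway.

How do the two sides of the step compare? Unless something else is named, barriers are counted from the separated molecules and given in free energy (harmonic, 1 M), in the gas phase, at PBE0-D3(BJ)/def2-SVP//B3LYP-D3(BJ)/def2-SVP. The step comes with a reaction energy of -18.5 kcal/mol between the separate, relaxed molecules of the two sides, in free energy (harmonic, 1 M) at PBE0-D3(BJ)/def2-SVP//B3LYP-D3(BJ)/def2-SVP in the gas phase.

How high is the barrier between them? Part of the answer lies in the cost of reshaping the two partners: the 27.4 kcal/mol of electronic energy to distort partner A, the 14.0 kcal/mol of electronic energy to distort partner B and the electronic interaction energy of -27.3 kcal/mol between them add up to the barrier of 14.1 kcal/mol in electronic energy above the separated molecules at B3LYP-D3(BJ)/def2-SVP in the gas phase. In the calculation, with the saddle point and the minima on both sides kept as optimised at B3LYP-D3(BJ)/def2-SVP, the barrier in free energy (harmonic, 1 M) above the separated molecules in the gas phase comes to 28.5 kcal/mol at B3LYP-D3(BJ)/def2-SVP, 40.6 kcal/mol at B3LYP/6-31G(d), 28.5 kcal/mol at B3LYP-D3(BJ)/6-31G(d), 33.4 kcal/mol at B3LYP-D3(BJ)/def2-TZVP and 27.2 kcal/mol at PBE0-D3(BJ)/def2-SVP. The blind forecast of 34.0 kcal/mol for the barrier in free energy (harmonic, 1 M) above the separated molecules at PBE0-D3(BJ)/def2-SVP//B3LYP-D3(BJ)/def2-SVP in the gas phase lies 6.8 kcal/mol over the calculated value.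

How long are the forming bonds at the saddle point? The path is exo, and the reacting atoms form a ring of six there. The optimised structure has a C4-C6 distance of 2.06 Å at the transition state. The forecast of 2.05 Å for C4-C6 is 0.01 Å shorter than the calculated value and counts as a hit. The other forming bond comes in at a C7-O9 distance of 2.03 Å. The forecast of 2.35 Å for C7-O9 is 0.32 Å longer than the calculated value. The product end of the path has a C4-C6 distance of 1.53 Å at the product end of the path and a C7-O9 distance of 1.42 Å.

Which way does charge pass between the partners? The bond orders are of Wiberg's kind, in the IAO basis and the charges are IAO charges, at B3LYP-D3(BJ)/def2-SVP. Partner A offers the HOMO of partner A at -6.2 eV at B3LYP-D3(BJ)/def2-SVP, and partner B offers the LUMO of partner B at -1.0 eV at B3LYP-D3(BJ)/def2-SVP. The gap from the HOMO of partner B to the LUMO of partner A at B3LYP-D3(BJ)/def2-SVP, 5.9 eV, is larger than the gap from the HOMO of partner A to the LUMO of partner B at B3LYP-D3(BJ)/def2-SVP, 5.2 eV. Partner A has given up 0.22 e of charge at the transition state, and partner B has taken up 0.22 e of charge at the transition state.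

How far have the bonds come at the saddle point? The two forming bonds show a C4-C6 bond order of 0.46 at the transition state and a C7-O9 bond order of 0.34. The carbon chain of partner A shows a C2-C3 bond order of 1.45, a C4-C2 bond order of 1.37 and a C3-C7 bond order of 1.41. The carbonyl group of partner B shows a C6-O9 bond order of 1.43. C4-C6 stands at 47% of its change in bond order, and C7-O9 stands at 36% of its change in bond order. The two forming bonds have made 42% of their change in bond order on average, and the calculation reports a synchronicity of 0.87 at the transition state. The path has a single stage. The blind forecast that the transition state would be central holds: the saddle point is central.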